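`COC[CH2:8][OH:5].COC[C:2](C)=[O:1]>>COC[CH:8]=[O:5].COC[C@@H:2](C)[OH:1]`

`C1CC1[CH2:8][OH:5].COC[C:2](C)=[O:1]>>C1CC1[CH:8]=[O:5].COC[C@@H:2](C)[OH:1]`

Taken from left to right as drawn, the one reaction is an uncatalysed transfer of two hydrogens from an alcohol to a carbonyl group and so is the other.

The single change between the two reactions is the group on C8: the methoxymethyl member carries a methoxymethyl group there, the cyclopropyl member a cyclopropyl group. On the left-hand side of each member stand a primary alcohol, with its hydroxyl group on C8, and a ketone, with its carbonyl group at C2. On the right-hand side stand an aldehyde, with its carbonyl group at C8, and a secondary alcohol, with its hydroxyl group on C2. In both members the right-hand side has the new bonds H8-C2 and H5-O1, while H8-C8 and O5-H5 are gone. C8-O5 rises to a double bond, and C2-O1 drops to a single bond. The ketone and the secondary alcohol are the same molecules in both members; the methoxymethyl group on C2 belongs to them and is not the group that is changed. On each side the changed group sits directly on C8, an atom whose bonds change, and next to O5. It belongs to the primary alcohol on the left-hand side and to the aldehyde on the right-hand side, in each case a different molecule from the one holding C2 and O1.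

The level B3LYP-D3(BJ)/def2-SVP and electronic energy are common to the four reaction energies; the four numbers rest on the structures optimised in the gas phase; right-hand side less left-hand side, taken between the separate, relaxed molecules of the two sides: that is either member's reaction energy; lower means more negative or less positive, and a lower member is named only where the two differ by more than 1.0 kcal/mol.

The methoxymethyl member has a reaction energy of 4.5 kcal/mol in the gas phase, the cyclopropyl member one of -3.0 kcal/mol; the difference comes to 7.5 kcal/mol, and the lower value belongs to the cyclopropyl member.

In a conductor-like polarizable continuum model of acetonitrile the reaction energy of the methoxymethyl member is 4.1 kcal/mol and that of the cyclopropyl member -2.0 kcal/mol; the two differ by 6.1 kcal/mol, with the cyclopropyl member the lower.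

Subtracting the methoxymethyl member's reaction energy from the cyclopropyl member's gives the energy of a formal exchange: the cyclopropyl member's reaction forwards, the methoxymethyl member's backwards.

On going from the gas phase to the conductor-like model of acetonitrile the reaction energy of the methoxymethyl member shifts by -0.4 kcal/mol, the one of the cyclopropyl member by +1.0 kcal/mol; the difference between the two changes by 1.4 kcal/mol, from -7.5 kcal/mol to -6.1 kcal/mol.

In this class, where 242 pairs of 215 reactions are counted, one reaction energy shifts by 0.8 kcal/mol and a pair's difference by 0.5 kcal/mol (median sizes); in eight pairs out of ten the difference changes by 1.1 kcal/mol at most; ranking is possible in the gas phase for 153 pairs: in the conductor-like model of acetonitrile the ranking comes out the same in 143, opposite in none, too close to call in 10; this pair is part of that count.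

In the case of one more pair from this class, the difference in the gas phase is kept as the estimate in the conductor-like model of acetonitrile, with 1.1 kcal/mol either way covering eight cases out of ten; in 143 of the 153 ranked pairs the lower member stays the same; single reaction energies are shifted more, but less than twice as much: 0.8 kcal/mol against 0.5 kcal/mol in the median; agreement between the two settings is counted; the accuracy of the continuum model is a separate matter.

For this pair the rule is off by 1.4 kcal/mol, a miss outside the 1.1 kcal/mol that covers eight pairs in ten; the ranking is the same both times: the cyclopropyl member lies lower in the gas phase and in the conductor-like model of acetonitrile.

How often such an estimate holds was counted on some computed cases of the class; for further cases it may hold less often.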